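Bonds to make and break in `CC(=O)c1ccc([C:1]2=[CH:7][CH2:4]O[CH2:8]2)cc1>>CC(=O)c1ccc(-[c:1]2[cH:7][cH:4]o[cH:8]2)cc1.[H][H]`: H4-H8 forms, H4-C4 breaks, C8-H8 breaks. The step drawn here, read from left to right, is a loss of dihydrogen from a five-membered ring (a 1,4-elimination across the ring). Left side: one molecule, a dihydrofuran with a para-acetylphenyl group on C1. The ring runs from C1 through C7, C4, the oxygen and C8 back to C1, and C1 to C7 is the double bond as drawn. C4 and C8 are the two methylene carbons, each bonded to the ring oxygen. C4 carries H4 and one further hydrogen, and its carbon neighbour is C7. C8 carries H8 and one further hydrogen, and its carbon neighbour is C1. C7 has one hydrogen, C1 none. Right side: two molecules. One is the furan with that aryl group, where C4, C7 and C8 each carry one hydrogen. The other is dihydrogen, H4 joined to H8. Worth noting for the ring: written with localised double bonds, C7-C1 drops to a single bond, C4-C7 rises to a double bond and C1-C8 rises to a double bond.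

Each reaction energy is taken between the separate, relaxed molecules of the two sides; both levels are run on one set of geometries, from B3LYP-D3(BJ)/def2-SVP; electronic energies in the gas phase are used throughout. From B3LYP/def2-SVP to B3LYP-D3(BJ)/def2-SVP this step's reaction energy goes from 12.0 kcal/mol to 13.5 kcal/mol; the shift is +1.5 kcal/mol. In this class, with 210 steps counted, the same change of level shifts the reaction energy by +1.7 kcal/mol in the median, by +1.4 kcal/mol to +2.1 kcal/mol in eight of ten; this step is among those counted and lies inside that span. With a further step of this class in hand, add 1.7 kcal/mol to its reaction energy at B3LYP/def2-SVP to estimate the one at B3LYP-D3(BJ)/def2-SVP, give or take 0.4 kcal/mol, as far as that span reaches from the median; such a margin covers the move from one level to the other and says nothing of the error left at the second. On this step: 12.0 kcal/mol plus 1.7 kcal/mol gives 13.7 kcal/mol; at B3LYP-D3(BJ)/def2-SVP the calculation gives 13.5 kcal/mol; 0.2 kcal/mol apart, inside the margin.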